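Which groups sit at the reacting atoms of this step, and which bonds change between its two sides?

Start with the drawing: `c1ccc([C:4]2=[CH:2]CC[CH:3]=[CH:6]2)cc1.N#C[C:8]#[CH:1]>>N#C[C:8]1=[CH:1][C@@H:2]2CC[C@H:3]1[CH:6]=[C:4]2c1ccccc1`. A cyano group sits on the reacting atom C8, and a phenyl group sits on C4, next to the reacting atom C2. The step drawn here, read from left to right, is a Diels-Alder reaction with an alkyne as the dienophile.

The left side holds two molecules. The diene `[CH:3]1=[CH:6][C:4](c2ccccc2)=[CH:2]CC1` is a six-membered carbon ring in which the double bonds C4-C2 and C3-C6 are joined through the single bond C6-C4. Two methylene groups link C2 to C3 along the other side of the ring. C2, C3 and C6 each carry one hydrogen, while C4 carries the phenyl group and no hydrogen. The alkyne `[CH:1]#[C:8]C#N` has the triple bond C8-C1, with a hydrogen on C1.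

The right side is one molecule, the bicyclic `N#C[C:8]1=[CH:1][C@@H:2]2CC[C@H:3]1[CH:6]=[C:4]2c1ccccc1`. Two new bonds stand in it: C3-C8 forms, joining C3 to the carbon with the cyano group, and C2-C1 forms, joining C2 to the carbon with the hydrogen. C2 and C3 are now bridgeheads, linked by three two-carbon bridges: the two methylene groups, the pair C1 and C8, and the pair C4 and C6. C1, C2, C4, C6, C3 and C8 make up a six-membered ring. C6-C4 rises to a double bond, while C3-C6 and C4-C2 each drop to a single bond. C8-C1, triple in the alkyne, is drawn double in the product.

The energies are electronic, in the gas phase; one set of geometries, optimised at B3LYP-D3(BJ)/def2-SVP, serves both levels; each reaction energy is taken between the separate, relaxed molecules of the two sides. At M06-2X/def2-TZVP this step's reaction energy is -53.5 kcal/mol; at ωB97M-V/def2-TZVP it is -57.4 kcal/mol, a shift of -3.9 kcal/mol. For this class (121 counted steps), the median shift is -4.1 kcal/mol, with eight of ten between -5.1 kcal/mol and -3.3 kcal/mol; this step, one of those counted, lies inside that span. Given a further step of the class, the reaction energy at ωB97M-V/def2-TZVP is estimated as the one at M06-2X/def2-TZVP less 4.1 kcal/mol, allowing 1.0 kcal/mol, that span's farthest reach from its median; what the margin covers is the shift's spread among the counted steps, not the error of either level. Worked on this step, -53.5 kcal/mol less 4.1 kcal/mol makes -57.6 kcal/mol, where ωB97M-V/def2-TZVP gives -57.4 kcal/mol; the two values lie 0.2 kcal/mol apart, inside the margin.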